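`C#[C:1][C:9](N)(N=C)[C-:5]=[NH2+:4]`

Let us put the bonds on the board before anything else. C5-C1 forms and C9-C1 breaks. The ethynyl group, attached through C1, leaves C9 and arrives on the neighbouring carbon C5. C5 is the carbon drawn with the negative formal charge, and it carries N4, drawn as the positively charged nitrogen. In the product C9-C5 rises to a double bond, and C5-N4 drops to a single bond. C1, C5 and C9 make up a three-membered ring at the transition state, and N4 stands outside it.

Here is the whole step for our starting member, `C#[C:1][C:9](N)(N=C)[C-:5]=[NH2+:4]>>C#[C:1]/[C:5]([NH2:4])=[C:9](\N)N=C`. Now we change one thing. The reactant `C#[C:1][C:9](N)([C-:5]=[NH2+:4])N=C` has a methylideneamino group on C9, bound through its nitrogen. The reactant `[H]/N=C/[C:9](N)([C:1]#C)[C-:5]=[NH2+:4]` has a trans iminomethyl group there, bound through its carbon. The same atoms are present, turned end for end. The position matters to us: C9 is the atom that gives up the migrating carbon, and the varied group sits directly on it.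

What do we want to know? How high is each barrier? How does C9 look at the saddle point in each case? Which of the two bonds to C1 has moved further? Where does each step end?

We need an energy convention here: what follows is electronic energy at ωB97M-V/def2-TZVP on geometries from B3LYP-D3(BJ)/def2-SVP in the gas phase wherever nothing else is named, with each barrier counted from the minimum at the reactant end of the path. On the barrier, the calculation finds that going from the methylideneamino member to the iminomethyl (trans) member raises the barrier in electronic energy above the minimum at the reactant end of the path at ωB97M-V/def2-TZVP//B3LYP-D3(BJ)/def2-SVP in the gas phase by 3.7 kcal/mol, from 26.8 kcal/mol to 30.5 kcal/mol.

Now the two transition states, and a word on terms: by bond order is meant the Wiberg bond order in the IAO basis, by charge the IAO charge, at B3LYP-D3(BJ)/def2-SVP. The varied group stands on C9. The bond we ask about at once is C9-C1, set against its partner C5-C1. For the methylideneamino group, C5-C1 is further along than C9-C1 at the transition state of the methylideneamino member. For the trans iminomethyl group, C5-C1 is further along than C9-C1 at the transition state of the iminomethyl (trans) member. As for the place of the saddle point along the path, the transition state is central in both members.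

Next comes the charge on the atom that bears the change. In the computed structures, the charge on C9 at the transition state of the iminomethyl (trans) member, 0.14 e, is more negative than that at the transition state of the methylideneamino member, 0.25 e. The migrating carbon is worth a look as well. The methylideneamino saddle point shows a charge of -0.06 e on C1 at the transition state of the methylideneamino member. Its iminomethyl counterpart shows a charge of -0.04 e on C1 at the transition state of the iminomethyl (trans) member. For the rest of what we can set side by side, the two members are about the same in the mean share of their change in bond order that the two forming and breaking bonds have made, the charge on C5 and the synchronicity, all at the transition state.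

That leaves the end of the step, where both products hold the new double bond with amino groups at either end. At the product minima, the reaction energy in electronic energy between the minima at the two ends of the path at ωB97M-V/def2-TZVP//B3LYP-D3(BJ)/def2-SVP in the gas phase for the methylideneamino member, -39.6 kcal/mol, is higher than that for the iminomethyl (trans) member, -41.3 kcal/mol.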